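Methyl groups sit on two of the reacting nitrogens, an acyl group sits on the third, and a trifluoromethyl group sits on one of the two alkyne carbons: `C/[N:8]=[N+:2](\C)[N-:5]C(=O)CC#N.FC(F)(F)[C:1]#[CH:6]>>C[N:8]1[N:2](C)[N:5](C(=O)CC#N)[C:1](C(F)(F)F)=[CH:6]1`. The step drawn here, read from left to right, is a 1,3-dipolar cycloaddition of an azimine to an alkyne. The azimine `C/[N:8]=[N+:2](\C)[N-:5]C(=O)CC#N` is an open chain of three nitrogens. N8, at one end, carries a methyl group and is double-bonded to the central N2, which carries the other methyl group and a formal positive charge. N5, at the far end, is joined to N2 by a single bond and has the formal negative charge. Its acyl group consists of a carbonyl carbon bound to a methylene, and that methylene is bound to a cyano group. The alkyne `FC(F)(F)[C:1]#[CH:6]` has its triple bond between C6 and C1. C6 is the terminal carbon and bears a hydrogen, while C1 bears the trifluoromethyl group. The product `C[N:8]1[N:2](C)[N:5](C(=O)CC#N)[C:1](C(F)(F)F)=[CH:6]1` is a neutral five-membered ring of three nitrogens and two carbons, and it has no formal charges. N8-C6 forms between the methyl-bearing end of the nitrogen chain and the hydrogen-bearing alkyne carbon. N5-C1 forms between the acylated end of the chain and the carbon with the trifluoromethyl group. N8-N2 drops to a single bond. C6-C1, triple in the alkyne, is a double bond in the ring. Each pair of atoms bonded on the left is still bonded on the right, and no bond breaks outright. Electronic energies in the gas phase are used throughout; reaction energies are differences between the separate, relaxed molecules of the two sides; only the level of the energy changes: the geometries are those of B3LYP-D3(BJ)/def2-SVP. For this step the calculation gives a reaction energy of -60.5 kcal/mol at M06-2X/def2-TZVP and of -62.8 kcal/mol at ωB97M-V/def2-TZVP; the shift is -2.3 kcal/mol. Over 413 counted steps of this class, the shift has a median of -2.8 kcal/mol, eight of ten from -3.7 kcal/mol to -1.8 kcal/mol; this step, one of those counted, lies inside that span. On a further step of the class, take 2.8 kcal/mol off its reaction energy at M06-2X/def2-TZVP to estimate the one at ωB97M-V/def2-TZVP, usually to within 1.0 kcal/mol (how far the span above reaches from its median); that margin is on the change of level alone. This step by the rule: -60.5 kcal/mol less 2.8 kcal/mol comes to -63.3 kcal/mol; the calculation at ωB97M-V/def2-TZVP has -62.8 kcal/mol, 0.5 kcal/mol away, inside the margin.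

How often such an estimate holds was counted on some computed cases of the class; for further cases it may hold less often.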